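`[CH:4]#[N+:5][NH-:3].CN(c1ccccc1)[C:2]#[N:6]`

The ring of atoms in which the bonds change has five members: C4, N5 and N3 come from `[CH:4]#[N+:5][NH-:3]`, C2 and N6 from `CN(c1ccccc1)[C:2]#[N:6]`. The first molecule is an open chain of three heavy atoms. C4 carries one hydrogen and is drawn with a triple bond to N5; N5 bears the formal positive charge; N3 carries one hydrogen and bears the formal negative charge. The second molecule has a cyano group, C2 triple-bonded to N6, and C2 stands on an amine nitrogen. That nitrogen bears a methyl group and a phenyl ring. The two ends of the chain add across the cyano group: C4 joins N6 in the new bond C4-N6, and N3 joins C2 in the new bond N3-C2. The triple bonds C4-N5 and N6-C2 each drop to a double bond. The formal charges on N5 and N3 are gone. What comes out is `CN(c1ccccc1)[c:2]1[nH:3][n:5][cH:4][n:6]1`, a new ring of five atoms in which N3 and C4 each bear one hydrogen and C2 bears the amine nitrogen.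

A card (a summary in numbers, counted over reactions of one class) of this reaction's class rests on 55 reactions that we have computed ourselves; each is, as drawn, a 1,3-dipolar cycloaddition of a nitrile imine to a nitrile; without exception they pair a nitrile imine with a nitrile whose cyano group stands on a saturated carbon or an aromatic ring, a cyanoformate ester, a carbamoyl cyanide, a sulfonyl cyanide, or an N,N-disubstituted cyanamide. Energies are electronic energies at ωB97M-V/def2-TZVP//B3LYP-D3(BJ)/def2-SVP in the gas phase; a barrier counts from the separated molecules. Half of the card's barriers lie under 5.7 kcal/mol, half over it; the middle eight tenths reach from 2.1 kcal/mol to 8.5 kcal/mol. Tried on its own members, each left out in turn, the median of the others misses the calculated barrier by 2.3 kcal/mol on the mean; 47% of these estimates lie within two kcal/mol. Without this reaction in the count the card's median, its estimate, is 5.6 kcal/mol. This reaction's calculated barrier is 9.5 kcal/mol. Held against the range that eight in ten of the card's barriers fill, this barrier lies over its upper end. The estimate stands 3.9 kcal/mol too low, which is larger than the 2.3 kcal/mol that the card errs by on the mean. At the saddle point, the card has C4-N6 between 1.96 Å and 2.38 Å in eight of ten reactions and estimates 2.11 Å; calculated: 2.03 Å; the card has N3-C2 between 2.14 Å and 2.70 Å in eight of ten reactions and estimates 2.34 Å; calculated: 2.46 Å. Which of the two forming bonds is the longer, the estimate has right: N3-C2.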